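`[Pd+:5]([c:4]1ccc2c(ccn2C(=O)/C=C/c2ccccc2)c1)(<-[P:3](C)(C)c1ccccc1)<-[OH:6][B-:1](O)(O)[c:2]1cccs1>>[Pd:5]([c:4]1ccc2c(ccn2C(=O)/C=C/c2ccccc2)c1)(<-[P:3](C)(C)c1ccccc1)([c:2]1cccs1)<-[OH:6][B:1](O)O`

We start at the far end of the drawing, at the phenyl ring, and walk along the alkene to the carbonyl group of the cinnamoyl unit. That carbonyl carbon sits on the indole nitrogen. We cross the indole to its benzene ring, and there C4 holds Pd5, which brings us to the metal. The drawing puts a positive charge on Pd5 and a negative charge on B1. The phosphine is dimethylphenylphosphine, bound through P3. The remaining bond at the metal runs to O6, a hydroxyl oxygen that also sits on B1. Palladium and boron therefore share this oxygen as a bridge. B1 carries further hydroxyl groups and, through C2, a thiophene ring. The step is the transmetalation of an aryl boronate to palladium. This is one step of the cycle, from a complex taken as formed.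

Now we put our questions on the board. Which group moves between the ends of the drawing? C2 leaves B1 for Pd5. At the end O6 still sits on Pd5 and on B1, and the drawn charges are gone.

How far does the moving carbon travel, and how far has it left boron behind at the crossing? Pd5-C2 goes from 2.35 Å in the form it leaves to 2.14 Å at the transition state and to 2.05 Å in the form it reaches. In the form it leaves C2-B1 is 1.66 Å, at the transition state 2.03 Å.

What do the other bonds at the metal do meanwhile? Pd5-O6 goes from 2.14 Å in the form it leaves to 2.17 Å at the transition state. Pd5-C4 stays at 1.98 Å throughout.

How are the groups arranged around the metal during the crossing? Around Pd5, C2 faces P3 and O6 faces C4 at the transition state. The angle P3-Pd5-C2 is 179° at the transition state and 174° in the form it reaches.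

What happens at boron as it lets go of the thiophene ring? In the form it leaves the total of the angles between the oxygens at B1 is 330°, at the transition state 344°, in the form it reaches 360°. B1-O6 reads 1.47 Å at the transition state, against 1.56 Å in the form it leaves and 1.40 Å in the form it reaches.

Finally, what does the passage cost us? Gas phase and electronic energy hold throughout, and the start of the step is the zero. OrbMol v2 is a neural network potential trained on ωB97M-V/def2-TZVPD energies and forces; only one starting conformer was followed. We write down a 9.9 kcal/mol barrier and a barrier of 15.5 kcal/mol for the way back. The end lies 5.6 kcal/mol below the start.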